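`COc1cccc([C@@H:7]2[CH:8]=[CH:6][CH2:5][S@@:4](=O)[O:2]2)c1`

The reactant holds a six-membered ring of C7, C8, C6, C5, S4 and O2. C7 carries a hydrogen, the ring oxygen O2 and an aryl ring with a methoxy group in the meta position. C8 stands next to C7 and is doubly bonded to C6. C5 is a methylene group between C6 and S4, and S4 carries a second oxygen outside the ring. The step as drawn is `COc1cccc([C@@H:7]2[CH:8]=[CH:6][CH2:5][S@@:4](=O)[O:2]2)c1>>COc1cccc(/[CH:7]=[CH:8]/[CH:6]=[CH2:5])c1.O=[S:4]=[O:2]`. As drawn, from left to right, this step is a retro-hetero-Diels-Alder loss of sulfur dioxide from a sultine to a diene. The bonds C5-S4 and C7-O2 break. C6-C8 drops to a single bond, while C5-C6 and C8-C7 rise to double bonds. O2-S4 rises to a double bond in the departing molecule. The reacting atoms form a ring of six atoms in an exo transition state.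

The forecaster reasoned that breaking C7-O2 should leave partial positive character at the benzylic carbon C7. The forecaster argued that the methoxyphenyl group would stabilize that charge, so that C7-O2 should break ahead of C5-S4. That uneven bond breaking was expected to lower the barrier. The forecaster thought that a ring of this kind should revert readily. For the whole step, the forecaster reasoned that two single bonds would be traded for one pi bond in the conjugated diene plus the bonding inside free sulfur dioxide. The trans diene should gain conjugation with the aryl ring. The forecaster judged that the lost single bonds would be worth more than the pi bond gained, so the electronic energy should end uphill.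

Barriers are counted from the reactant at its lowest located minimum; unless something else is named they are given in electronic energy, in the gas phase, at ωB97M-V/def2-TZVP//B3LYP-D3(BJ)/def2-SVP. The calculation gives a 20.7 kcal/mol barrier in electronic energy above the reactant at its lowest located minimum at ωB97M-V/def2-TZVP//B3LYP-D3(BJ)/def2-SVP in the gas phase. As to the height of this climb, the blind forecast of 19.0 kcal/mol for the barrier in electronic energy above the reactant at its lowest located minimum at ωB97M-V/def2-TZVP//B3LYP-D3(BJ)/def2-SVP in the gas phase came out 1.7 kcal/mol too low, which counts as a hit.

The count can also begin from another starting point, which brings a 20.6 kcal/mol barrier in electronic energy above the minimum at the reactant end of the path at ωB97M-V/def2-TZVP//B3LYP-D3(BJ)/def2-SVP in the gas phase.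

The same structures can then be taken through other levels. Keeping the structures of the saddle point and of the minima on both sides as B3LYP-D3(BJ)/def2-SVP gave them, the barrier in electronic energy above the reactant at its lowest located minimum in the gas phase is 15.0 kcal/mol at B3LYP-D3(BJ)/def2-SVP, 23.4 kcal/mol at M06-2X/6-311+G(d,p), 20.1 kcal/mol at PBE0-D3(BJ)/def2-SVP, 21.2 kcal/mol at ωB97X-D/6-311+G(d,p) and 20.7 kcal/mol at ωB97M-V/def2-TZVP. Each shift can be read against the level of the geometry. In electronic energy in the gas phase, the change from B3LYP-D3(BJ)/def2-SVP to M06-2X/6-311+G(d,p)//B3LYP-D3(BJ)/def2-SVP raises the barrier, counted from the reactant at its lowest located minimum, by 8.5 kcal/mol. In the same way, in electronic energy in the gas phase, the change from B3LYP-D3(BJ)/def2-SVP to PBE0-D3(BJ)/def2-SVP//B3LYP-D3(BJ)/def2-SVP raises the barrier, counted from the reactant at its lowest located minimum, by 5.1 kcal/mol. The third comparison runs alike: in electronic energy in the gas phase, the change from B3LYP-D3(BJ)/def2-SVP to ωB97X-D/6-311+G(d,p)//B3LYP-D3(BJ)/def2-SVP raises the barrier, counted from the reactant at its lowest located minimum, by 6.3 kcal/mol.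

A continuum solvent is the last variation: going from the gas phase to a conductor-like polarizable continuum model of acetonitrile at B3LYP-D3(BJ)/def2-SVP, in electronic energy, moves the barrier, counted from the reactant at its lowest located minimum, by 0.0 kcal/mol, which counts as about the same, and going from the gas phase to the SMD (solvation model based on density) continuum model of acetonitrile at B3LYP-D3(BJ)/def2-SVP, in electronic energy, moves the barrier, counted from the reactant at its lowest located minimum, by 0.3 kcal/mol, which counts as about the same. The second solvent comes out as follows: going from the gas phase to a conductor-like polarizable continuum model of toluene at B3LYP-D3(BJ)/def2-SVP, in electronic energy, moves the barrier, counted from the reactant at its lowest located minimum, by 0.0 kcal/mol, which counts as about the same, and going from the gas phase to the SMD (solvation model based on density) continuum model of toluene at B3LYP-D3(BJ)/def2-SVP, in electronic energy, moves the barrier, counted from the reactant at its lowest located minimum, by 0.2 kcal/mol, which counts as about the same.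

What remains is where the step leads. The path has a reaction energy of 4.9 kcal/mol in electronic energy between the minima at the two ends of the path at ωB97M-V/def2-TZVP//B3LYP-D3(BJ)/def2-SVP in the gas phase. Its structures also carry a reaction energy of 3.6 kcal/mol in electronic energy between the minima at the two ends of the path at B3LYP-D3(BJ)/def2-SVP in the gas phase. The two sides have a reaction energy of 6.5 kcal/mol in electronic energy between the separate, relaxed molecules of the two sides at ωB97M-V/def2-TZVP//B3LYP-D3(BJ)/def2-SVP in the gas phase. The blind forecast of 8.0 kcal/mol for the reaction energy in electronic energy between the separate, relaxed molecules of the two sides at ωB97M-V/def2-TZVP//B3LYP-D3(BJ)/def2-SVP in the gas phase came out 1.5 kcal/mol too high, which counts as a hit.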